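The bonds to be made and broken stand in the labels of `CCC=[C:1]=[O:9].C[C:3](F)=[C:8]=O>>CC/C=[C:1]1\[O:9][C:8](=O)[C@@:3]1(C)F`. C3-C1 forms and joins the two molecules at carbon. C8-O9 forms and joins them through an oxygen atom. C3-C8 drops to a single bond. C1-O9 drops to a single bond. Every atom of `CCC=C=O` and of `CC(F)=C=O` ends up in `CC/C=C1\OC(=O)[C@@]1(C)F`. As drawn, from left to right, this step is a [2+2] cycloaddition of two ketenes to a 4-alkylidene beta-lactone (the diketene type).

In `CCC=[C:1]=[O:9]`, C1 is double-bonded to O9 and to the next carbon of the chain, and that carbon-carbon double bond is still there in the product, outside the ring. In `C[C:3](F)=[C:8]=O`, C3 carries the methyl group and the fluorine, and C8 carries the oxygen that remains a carbonyl oxygen in the product. The ring of the product has four members: C1, O9, C8 and C3.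

The saddle point and the minima on both sides were optimised at B3LYP-D3(BJ)/def2-SVP, and every other level here is a single point on those geometries. How high does the saddle point lie above the two molecules? How much energy separates the two sides of the step? What number does each level return for these two quantities?

Unless something else is named, an energy here is an electronic energy at B3LYP-D3(BJ)/def2-SVP in the gas phase, and a barrier is counted from the separated molecules. The geometry's own level comes first. The calculation gives a barrier of 10.9 kcal/mol in electronic energy above the separated molecules at B3LYP-D3(BJ)/def2-SVP in the gas phase. For the two sides of the step there is a reaction energy in electronic energy between the separate, relaxed molecules of the two sides at B3LYP-D3(BJ)/def2-SVP in the gas phase that comes to -41.6 kcal/mol.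

The next single point leaves out the dispersion term. On the same structures, the step now has a barrier of 16.3 kcal/mol in electronic energy above the separated molecules at B3LYP/def2-SVP//B3LYP-D3(BJ)/def2-SVP in the gas phase. At B3LYP-D3(BJ)/def2-SVP, in electronic energy, the D3(BJ) dispersion term lowers the barrier, counted from the separated molecules, by 5.3 kcal/mol. Between the two sides stands a reaction energy in electronic energy between the separate, relaxed molecules of the two sides at B3LYP/def2-SVP//B3LYP-D3(BJ)/def2-SVP in the gas phase that comes to -37.4 kcal/mol.

The remaining single point differs in both functional and basis set. Here the saddle point comes out with a barrier of 15.8 kcal/mol in electronic energy above the separated molecules at ωB97X-D/def2-TZVP//B3LYP-D3(BJ)/def2-SVP in the gas phase. Set against B3LYP-D3(BJ)/def2-SVP, ωB97X-D/def2-TZVP//B3LYP-D3(BJ)/def2-SVP raises the barrier, counted from the separated molecules, by 4.9 kcal/mol, both in electronic energy in the gas phase. The two sides of the step are separated by a reaction energy in electronic energy between the separate, relaxed molecules of the two sides at ωB97X-D/def2-TZVP//B3LYP-D3(BJ)/def2-SVP in the gas phase that comes to -41.2 kcal/mol.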